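Start with the groups around the reacting atoms in `CO[C:6]([C:4](C)=[CH2:7])=[CH2:8].[CH2:9]=[O:2]>>CO[C:6]1=[C:4](C)[CH2:7][O:2][CH2:9][CH2:8]1`: in the diene `[CH2:7]=[C:4](C)[C:6](=[CH2:8])OC`, the methylene carbon C8 is attached to C6, which bears a methoxy group, and the methylene carbon C7 is attached to C4, which bears a methyl group. The step drawn here, read from left to right, is a hetero-Diels-Alder reaction of a diene with a heterodienophile. The heterodienophile `[CH2:9]=[O:2]` is formaldehyde, with C9 doubly bonded to O2 and nothing but hydrogens on C9. Which bonds change? C8-C9 forms, and C7-O2 forms. C9-O2, C8-C6 and C4-C7 each drop to a single bond. C6-C4 rises to a double bond. What is new in the product? You get a six-membered ring holding one oxygen, with O2 bonded to the methylene carbons C7 and C9.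

Both barriers count from the separated molecules, at B3LYP-D3(BJ)/def2-SVP in the gas phase, with geometries and harmonic frequencies of that level; in this class two molecules meet at the saddle point. A barrier with zero-point energy is the electronic barrier plus the change in the energy that vibrations retain at absolute zero. This step's barrier is 15.3 kcal/mol in electronic energy and 17.7 kcal/mol with zero-point energy: a correction of +2.4 kcal/mol. In the 630 steps counted for this class the median correction is +2.0 kcal/mol, four in five from +1.4 kcal/mol to +2.5 kcal/mol; this step's correction lies inside that range. With 2.0 kcal/mol added, the electronic barrier met the barrier with zero-point energy within 0.6 kcal/mol in at least four of five counted steps; the same serves for a further step of the class. 15.3 kcal/mol plus 2.0 kcal/mol makes 17.3 kcal/mol; computed: 17.7 kcal/mol; the gap, 0.4 kcal/mol, lies inside the margin.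

How often such an estimate holds was counted on some computed cases of the class; for further cases it may hold less often.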